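The question is what the barrier of the step below amounts to, given that one saddle point can be quoted as several different numbers, all correct.

The step as drawn is `CC(=O)N(C)c1ccc(-[c:5]2[n:2][n:9][n:3](C)[n:1]2)o1>>CC(=O)N(C)c1ccc([C:5]#[N+:1][N-:3]C)o1.[N:2]#[N:9]`. The left-hand structure holds a five-membered ring of one carbon and four nitrogens. C5, the ring carbon, carries a furan ring, and the furan carbon on the other side of the furan oxygen carries an amide nitrogen with a methyl group and an acetyl group on it. N3 carries a methyl group. The ring neighbours of C5 are N1 and N2, those of N3 are N1 and N9, and N2 is bonded to N9. Two bonds break: C5-N2 and N3-N9. N2 and N9 leave as a separate molecule with a triple bond between them. What stays behind is the chain of C5, N1 and N3, drawn with a triple bond between C5 and N1, a formal positive charge on N1 and a formal negative charge on N3, which keeps its methyl group.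

The step drawn here, read from left to right, is a loss of dinitrogen from a 2,5-disubstituted tetrazole to a nitrile imine.

How high is the saddle point above the reactant? How far does that figure move when other levels are applied to the same geometries? What does a continuum around the molecule do to it? And where does the path end?

The level is ωB97M-V/def2-TZVP//B3LYP-D3(BJ)/def2-SVP in the gas phase and the energies are given in electronic energy, unless something else is named; a barrier is counted from the reactant at its lowest located minimum. The calculation finds a barrier of 50.8 kcal/mol in electronic energy above the reactant at its lowest located minimum at ωB97M-V/def2-TZVP//B3LYP-D3(BJ)/def2-SVP in the gas phase.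

Now the other levels, all on one set of structures: on the geometries optimised at B3LYP-D3(BJ)/def2-SVP, the saddle point's and those of the minima on both sides, the barrier in electronic energy above the reactant at its lowest located minimum in the gas phase comes to 43.4 kcal/mol at B3LYP-D3(BJ)/def2-SVP, 41.4 kcal/mol at B3LYP-D3(BJ)/6-31G(d), 50.2 kcal/mol at M06-2X/def2-TZVP, 54.5 kcal/mol at ωB97X-D/def2-SVP and 50.8 kcal/mol at ωB97M-V/def2-TZVP.

Each of these also has its shift against the level of the geometries themselves. Going from B3LYP-D3(BJ)/def2-SVP to B3LYP-D3(BJ)/6-31G(d)//B3LYP-D3(BJ)/def2-SVP, in electronic energy in the gas phase, lowers the barrier, counted from the reactant at its lowest located minimum, by 2.0 kcal/mol. Going from B3LYP-D3(BJ)/def2-SVP to M06-2X/def2-TZVP//B3LYP-D3(BJ)/def2-SVP, in electronic energy in the gas phase, raises the barrier, counted from the reactant at its lowest located minimum, by 6.8 kcal/mol. Going from B3LYP-D3(BJ)/def2-SVP to ωB97X-D/def2-SVP//B3LYP-D3(BJ)/def2-SVP, in electronic energy in the gas phase, raises the barrier, counted from the reactant at its lowest located minimum, by 11.1 kcal/mol.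

The remaining variation is a continuum placed around the molecule, with two models for each of two solvents. Going from the gas phase to a conductor-like polarizable continuum model of toluene at B3LYP-D3(BJ)/def2-SVP, in electronic energy, raises the barrier, counted from the reactant at its lowest located minimum, by 1.4 kcal/mol, and going from the gas phase to the SMD (solvation model based on density) continuum model of toluene at B3LYP-D3(BJ)/def2-SVP, in electronic energy, raises the barrier, counted from the reactant at its lowest located minimum, by 2.1 kcal/mol. Going from the gas phase to a conductor-like polarizable continuum model of acetonitrile at B3LYP-D3(BJ)/def2-SVP, in electronic energy, raises the barrier, counted from the reactant at its lowest located minimum, by 2.3 kcal/mol, and going from the gas phase to the SMD (solvation model based on density) continuum model of acetonitrile at B3LYP-D3(BJ)/def2-SVP, in electronic energy, raises the barrier, counted from the reactant at its lowest located minimum, by 3.2 kcal/mol.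

That leaves the far end of the path, with the nitrile imine and dinitrogen as products.

The path has a 20.7 kcal/mol reaction energy in electronic energy between the minima at the two ends of the path at B3LYP-D3(BJ)/def2-SVP in the gas phase. The step shows a 22.7 kcal/mol reaction energy in electronic energy between the minima at the two ends of the path at ωB97M-V/def2-TZVP//B3LYP-D3(BJ)/def2-SVP in the gas phase.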